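A: Start from the ring as drawn, `C[C@@H:5]1/[C:3](=N/O)[CH2:9][NH:2]1`. It is a four-membered ring of N2, C5, C3 and C9. C5 carries a methyl group and sits between N2 and C3. C3 is the oxime carbon, doubly bonded to a nitrogen that bears a hydroxyl group. C9 is a methylene between C3 and N2, and N2 keeps its hydrogen.

B: And the products?

A: `C[CH:5]=[C:3]=NO` and `[NH:2]=[CH2:9]`. The ring splits into two pieces. C9-C3 breaks and C5-N2 breaks. C5-C3 rises to a double bond, and N2-C9 rises to a double bond as well. The whole change is `C[C@@H:5]1/[C:3](=N/O)[CH2:9][NH:2]1>>C[CH:5]=[C:3]=NO.[NH:2]=[CH2:9]`.

B: So C3 ends up with two double bonds, and the methylene leaves with N2. What do the reacting atoms look like at the saddle point?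

A: There they form a ring of four atoms. The saddle point and the minima on both sides were optimised at B3LYP-D3(BJ)/def2-SVP; every other level is a single point on those geometries.

B: Then the open questions are these. How high is the barrier at the level of the geometries? What do the other levels give for it? How much does the number move between them? State your convention before any energy.

A: Here the level is B3LYP-D3(BJ)/def2-SVP in the gas phase and the energies are given in electronic energy, unless something else is named; a barrier is counted from the minimum at the reactant end of the path.

B: The barriers, then.

A: By the calculation, the barrier in electronic energy above the minimum at the reactant end of the path in the gas phase, always with the saddle point and the minima on both sides as optimised at B3LYP-D3(BJ)/def2-SVP, comes to 64.7 kcal/mol at B3LYP-D3(BJ)/def2-SVP, 64.3 kcal/mol at B3LYP/def2-SVP and 67.4 kcal/mol at ωB97M-V/def2-TZVP.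

B: The reaction energies belong in a turn of their own.

A: At the level of the geometries the calculation gives a 25.3 kcal/mol reaction energy in electronic energy between the minima at the two ends of the path at B3LYP-D3(BJ)/def2-SVP in the gas phase. Next comes a 23.5 kcal/mol reaction energy in electronic energy between the minima at the two ends of the path at B3LYP/def2-SVP//B3LYP-D3(BJ)/def2-SVP in the gas phase. The third value is a 28.2 kcal/mol reaction energy in electronic energy between the minima at the two ends of the path at ωB97M-V/def2-TZVP//B3LYP-D3(BJ)/def2-SVP in the gas phase.

B: Now the shifts of the barrier, in the same order of levels.

A: The calculation shows that going from B3LYP-D3(BJ)/def2-SVP to B3LYP/def2-SVP//B3LYP-D3(BJ)/def2-SVP, in electronic energy in the gas phase, moves the barrier, counted from the minimum at the reactant end of the path, by 0.5 kcal/mol, which counts as about the same. As for the third level, going from B3LYP-D3(BJ)/def2-SVP to ωB97M-V/def2-TZVP//B3LYP-D3(BJ)/def2-SVP, in electronic energy in the gas phase, raises the barrier, counted from the minimum at the reactant end of the path, by 2.7 kcal/mol.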